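`[NH:5]=[CH2:3].CN[O:4][CH3:9]`

Note to self: start from the ring of four atoms at the saddle point, C3, N5, C9 and O4, taken in that order round the ring. As drawn, the reaction is `[NH:5]=[CH2:3].CN[O:4][CH3:9]>>CN[O:4][CH2:3][NH:5][CH3:9]`. The steps classed with this one are steps that start from two molecules, taken from a public data set and computed anew; they share one pattern of bonds with it: a carbon-nitrogen bond forms, a carbon-oxygen bond forms, a carbon-oxygen bond breaks and a carbon-nitrogen double bond becomes a single bond. Of a structure only the changing bonds, and which of them have an atom in common, decide on membership; 10 non-hydrogen atoms is the largest member's size. Now this step's own atoms. One partner is a bare imine: C3 is a methylene end with two hydrogens, double-bonded to N5, and N5 carries one hydrogen. The other partner is a hydroxylamine ether, a short chain with a methyl group at each end. Its oxygen, O4, is bonded to the methyl carbon C9 and to an unlabelled nitrogen, and that nitrogen carries one hydrogen and the second methyl group. Neither molecule has a formal charge. Two bonds form and one breaks. C9-O4 breaks, and C9-N5 forms, which puts the methyl group on the imine nitrogen. In the same step C3-O4 forms, and C3-N5 drops to a single bond. What the product has that is new: C3 now bears O4, N5 and its two hydrogens, N5 bears C3, C9 and one hydrogen, and O4 links C3 to the unlabelled nitrogen. Both barriers count from the separated molecules, at B3LYP-D3(BJ)/def2-SVP, with geometries and harmonic frequencies of that level, as ideal gases at 298.15 K and 1 atm each; in this class two molecules meet at the saddle point. The Gibbs free energy of activation is the electronic barrier plus the changes in zero-point energy and thermal enthalpy, plus the entropy term, which is minus the temperature times the change in entropy. In free energy the barrier of this step reads 74.6 kcal/mol, in electronic energy 63.9 kcal/mol: they differ by the correction, +10.7 kcal/mol. At the saddle point the two partners travel and tumble as one body; the free motion that is lost shows in the entropy term, +11.5 kcal/mol by itself. In the 65 steps counted for this class the median correction is +12.3 kcal/mol, four in five from +10.7 kcal/mol to +14.0 kcal/mol; this step's correction lies at the lower end of that range. An estimate for a further step of the class: its electronic barrier and 12.3 kcal/mol on top, give or take 1.7 kcal/mol; at least four counted steps in five bear that out. This step's own sum, 76.2 kcal/mol, misses the computed 74.6 kcal/mol by 1.6 kcal/mol: inside the margin. With the geometries unchanged, a better level, ωB97M-V/def2-TZVP, gives this step an electronic barrier of 73.8 kcal/mol.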